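`[CH:9]#[N+:4][NH-:7].COC(OC)[C:1]1=[CH:3]CCC1`

Five atoms make the ring to watch: C9, N4, N7, C1 and C3. Here is the step as drawn: `[CH:9]#[N+:4][NH-:7].COC(OC)[C:1]1=[CH:3]CCC1>>COC(OC)[C@@:1]12CCC[C@@H:3]1[CH:9]=[N:4][NH:7]2`. The step drawn here, read from left to right, is a 1,3-dipolar cycloaddition of a nitrile imine to an alkene. Partner A is `[CH:9]#[N+:4][NH-:7]`, which bears N4, N7 and C9, and partner B is `COC(OC)[C:1]1=[CH:3]CCC1`, which bears C1 and C3.

Reading partner A along its chain: C9 carries one hydrogen and is triple-bonded to N4, which has the formal plus charge. N4 is singly bonded to N7, which has the formal minus charge and one hydrogen. Partner B is a five-membered carbon ring. Its double bond joins C1 and C3. C1 carries the side group, a carbon with two methoxy groups on it, and C3 carries a hydrogen.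

Now the bookkeeping. Two bonds form, C9-C3 and N7-C1. C3-C1 drops to a single bond. C9-N4 goes from triple to double as drawn. N4-N7 is drawn single on both sides. The open questions for later me: how far has each new bond come at the transition state, where does that point lie between the two ends, which partner gives electrons, what does the bending cost, and how high is the barrier?

Geometry goes first. The saddle point has a single imaginary frequency of 377i cm-1 and shows C9-C3 at 2.30 Å and N7-C1 at 2.45 Å at the transition state. For comparison, the closed ring has a C9-C3 distance of 1.51 Å at the product end of the path and an N7-C1 distance of 1.48 Å.

Bond orders give the same question in another currency. The charges are IAO charges and the bond orders are of Wiberg's kind, in the IAO basis, at B3LYP-D3(BJ)/def2-SVP. The bond order of C9-C3 at the transition state, 0.26, is larger than that of N7-C1, 0.19. In terms of progress, C9-C3 has made 26% of its change in bond order at the transition state, and N7-C1 has made 20% of its change in bond order. On average the two forming bonds stand at 23% of their change in bond order, and the transition state is early. The three bonds already present in the partners stand as follows: the saddle point carries a bond order of 2.14 for C9-N4 at the transition state, a bond order of 1.61 for C3-C1 and a bond order of 1.47 for N4-N7. Is there any intermediate along the way? The path has a single stage.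

Energies start here, so the convention comes next. What follows is free energy (harmonic, 1 atm) at PBE0-D3(BJ)/def2-SVP on geometries from B3LYP-D3(BJ)/def2-SVP in the gas phase, with each barrier counted from the complex of the two partners, wherever nothing else is named.

Which way do electrons go? Start with the frontier orbitals: the gap from the HOMO of partner B to the LUMO of partner A at B3LYP-D3(BJ)/def2-SVP, 5.8 eV, is smaller than the gap from the HOMO of partner A to the LUMO of partner B at B3LYP-D3(BJ)/def2-SVP, 6.9 eV. Then the charge on each partner: the saddle point has a net charge of 0.02 e on partner A at the transition state and a net charge of -0.02 e on partner B at the transition state.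

What does it take to bend each partner into shape? The electronic distortion energy of partner B at B3LYP-D3(BJ)/def2-SVP in the gas phase, 5.0 kcal/mol, is smaller than that of partner A, 10.9 kcal/mol. Once bent, the partners meet with an electronic interaction energy of -12.8 kcal/mol between the two distorted partners at the transition state at B3LYP-D3(BJ)/def2-SVP in the gas phase.

So how high is the climb? From the complex, the calculation gives a barrier of 15.2 kcal/mol above the complex of the two partners, in free energy (harmonic, 1 atm) at PBE0-D3(BJ)/def2-SVP//B3LYP-D3(BJ)/def2-SVP in the gas phase.

Where does the step end? The path closes with a reaction energy of -53.6 kcal/mol between the minima at the two ends of the path, in free energy (harmonic, 1 atm) at PBE0-D3(BJ)/def2-SVP//B3LYP-D3(BJ)/def2-SVP in the gas phase.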